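The bonds to be made and broken carry their atom labels in the reaction as drawn, `COC(=O)CC[CH2:4][C:8](=O)[N:3]=[N+:2]=[N-:7]>>COC(=O)CC[CH2:4][N:3]=[C:8]=O.[N:2]#[N:7]`. The step drawn here, read from left to right, is a Curtius rearrangement. One bond forms and two break. C4-N3 forms, and the methylene carbon C4 ends up on nitrogen. C4-C8 breaks, which parts that carbon from the carbonyl carbon C8. N3-N2 breaks, which releases N2 and N7 as the small product `[N:2]#[N:7]`. N3 therefore exchanges N2 for C4 as a bonding partner, and it stays attached to C8 throughout the drawn change.

The reactant `COC(=O)CC[CH2:4][C:8](=O)[N:3]=[N+:2]=[N-:7]` is a straight chain with an acyl azide at one end and a methyl ester at the other. C8 is the carbonyl carbon of the acyl azide: it bears a doubly bonded oxygen, the methylene carbon C4 and the azide nitrogen N3. The azide runs N3, N2, N7, with a formal positive charge drawn on N2 and a formal negative charge drawn on N7. C4 bears two hydrogens and a further methylene group. That methylene group is joined to another methylene group, which carries the carbonyl carbon of the ester group. Two methylene groups thus separate C4 from the ester carbonyl carbon, and the ester group sits directly on none of the reacting atoms.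

Two further bonds change their order, and neither of them breaks. C8-N3 rises to a double bond, and C8 keeps its oxygen, so C8 carries two double bonds in the product. N2-N7, drawn as a double bond in the azide, is a triple bond in the small product. The formal charges on N2 and N7 are absent from both products. The organic product `COC(=O)CC[CH2:4][N:3]=[C:8]=O` is an isocyanate, in which N3 bridges C4 and C8. The three methylene groups and the ester group appear on both sides of the arrow, and no atom other than N2 and N7 leaves the organic molecule.

A bond's progress is the share made of its change in Wiberg bond order from end to end of the path; the energies, electronic, in the gas phase, at B3LYP-D3(BJ)/def2-SVP, count from the minimum at the reactant end of the path. The step has a barrier of 35.1 kcal/mol and a reaction energy of -47.6 kcal/mol. The saddle point has C4-N3 at 2.18 Å (bond order 0.16), C4-C8 at 1.59 Å (bond order 0.79) and N3-N2 at 1.81 Å (bond order 0.46). 35%: so far, on the mean, the three forming and breaking bonds have come at the saddle point; over 165 steps of the class, computed alike, the median is 35%, and the middle eight tenths run from 33% to 36%: this step lies at that median. Cut in two at their median reaction energy, -47.7 kcal/mol, these steps stand so: the more downhill half has its saddle points at a median of 35%, the other half at 35%: within a point of each other: in this class the two halves do not part; this step is of the less downhill half. Three classes computed alike, in the order of their median reaction energies, each with that median and with the median of how far the bonds have come at its saddle points: this step's class, 165 steps: -47.7 kcal/mol, 35%; a 1,3-dipolar cycloaddition of a sulfine (a thiocarbonyl oxide) to an alkene, 299 steps: -30.6 kcal/mol, 37%; a loss of carbon monoxide from a pyrrole-2,3-dione to an imidoylketene, 49 steps: +39.7 kcal/mol, 75%. A next step of this step's class has 2 points to allow for around the class's median: eight of ten or more of its steps keep within that. On the same geometries the more reliable ωB97M-V/def2-TZVP gives this step a barrier of 27.0 kcal/mol and a reaction energy of -55.2 kcal/mol. At ωB97M-V/def2-TZVP the median reaction energy for this step's class would be about -56 kcal/mol in place of -47.7 kcal/mol. At ωB97M-V/def2-TZVP the median reaction energy for the 1,3-dipolar cycloaddition of a sulfine to an alkene would be about -27 kcal/mol in place of -30.6 kcal/mol. At ωB97M-V/def2-TZVP the median reaction energy for the loss of carbon monoxide from a pyrrole-2,3-dione to an imidoylketene would be about +31 kcal/mol in place of +39.7 kcal/mol.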